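What could the forecaster see, and what could it not? It saw the two structures, the bonds that change, the level and the medium, and it saw no number of the calculation. The drawing is all that anyone starts from here: `c1coc([C:7](=[O:6])[CH2:9][SiH3:5])c1>>c1coc([C:7]([O:6][SiH3:5])=[CH2:9])c1`. On the left, Si5 is bonded to C9, C9 is bonded to the carbonyl carbon C7, and C7 carries O6 and the furan ring. On the right, Si5 is bonded to O6, and C7 and C9 share a double bond. The step drawn here, read from left to right, is a 1,3-shift of a silyl group from carbon to oxygen. So Si5-O6 forms and Si5-C9 breaks, while C7-O6 drops to a single bond and C9-C7 rises to a double bond.

What can be said from that drawing alone, and on what grounds? The forecaster reasoned that silicon is large and readily accepts a fifth partner. It pictured a hypervalent silicon bridging C9 and O6. Si5-C9 should be stretched well beyond its normal length at that point. Si5-O6 should be fairly short there because silicon-oxygen bonding would be established early. The forecaster reasoned that a very strong silicon-oxygen bond would replace a weaker silicon-carbon bond. It argued that this exothermicity and the balanced bridging would place the transition state centrally. It expected the bent geometry around silicon to set the height of the barrier, and it judged that a small unsubstituted silyl group would add nothing to it.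

Each of these claims needs its own test, and the plainest test is a distance. What has to be known about the bond that is lost? The calculation starts it from Si5-C9 at 1.90 Å at the reactant end of the path and takes it to Si5-C9 at 2.25 Å at the transition state. The forecast of 2.25 Å for Si5-C9 proved exactly right, which counts as a hit.

And the bond that is gained? The optimised structures end the path with Si5-O6 at 1.68 Å at the product end of the path, and the saddle region has Si5-O6 at 1.92 Å at the transition state. The forecast of 1.95 Å for Si5-O6 proved 0.03 Å too long, which counts as a hit.

Two distances still leave the look of the transition state open, so a second measure is needed. By bond order is meant the Wiberg bond order in the IAO basis, by charge the IAO charge, at B3LYP-D3(BJ)/def2-SVP. For the two silicon bonds, Si5-O6 has covered 57% of the way to its product bond order at the transition state, and Si5-C9 has covered 53% of the way to its product bond order. The two forming and breaking bonds have made 55% of their change in bond order on average, and the computed structure has a synchronicity of 0.97 at the transition state. The figures underneath are an Si5-O6 bond order of 0.46 at the transition state and an Si5-C9 bond order of 0.43. The carbon skeleton has to be checked as well, and there the calculation has a C9-C7 bond order of 1.32 and a C7-O6 bond order of 1.32. The blind forecast that the transition state would be central holds: this is a central transition state.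

What happens to the charges on the three atoms that silicon touches or leaves? Each has to be read against its own starting value. The silicon atom goes from Si5 with a charge of 0.64 e at the reactant end of the path to Si5 with a charge of 0.75 e at the transition state. The carbon it leaves goes from C9 with a charge of -0.57 e at the reactant end of the path to C9 with a charge of -0.52 e at the transition state. The oxygen it reaches goes from O6 with a charge of -0.42 e at the reactant end of the path to O6 with a charge of -0.51 e at the transition state.

That leaves the energy, and a sceptic will want the convention stated before any figure: unless something else is named, barriers are counted from the reactant at its lowest located minimum and given in electronic energy, in the gas phase, at ωB97M-V/def2-TZVP//B3LYP-D3(BJ)/def2-SVP. Where does the step end up? The calculation arrives at a reaction energy that comes to -6.6 kcal/mol between the reactant and the product, each at its lowest located minimum, in electronic energy at ωB97M-V/def2-TZVP//B3LYP-D3(BJ)/def2-SVP in the gas phase. And how high is the pass between the two ends? The silicon has to cross a barrier of 27.7 kcal/mol above the reactant at its lowest located minimum, in electronic energy at ωB97M-V/def2-TZVP//B3LYP-D3(BJ)/def2-SVP in the gas phase. The blind forecast of 28.0 kcal/mol for the barrier in electronic energy above the reactant at its lowest located minimum at ωB97M-V/def2-TZVP//B3LYP-D3(BJ)/def2-SVP in the gas phase proved 0.3 kcal/mol too high, which counts as a hit.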